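`CC(=O)[N:2]=[S@@:8](c1ccccc1F)[CH2:1][C:5](C)=[CH2:9]`

The acetyl group sits on N2, and N2 is drawn doubly bonded to S8. S8 also carries an aryl ring with fluorine on the ring carbon next to the one bonded to sulfur. The third group on S8 is an allyl unit, attached through its methylene carbon C1. C1 is joined to C5, which bears a methyl group and a double bond to C9, the terminal methylene carbon of that unit. The step as drawn is `CC(=O)[N:2]=[S@@:8](c1ccccc1F)[CH2:1][C:5](C)=[CH2:9]>>CC(=O)[N:2]([CH2:9][C:5](C)=[CH2:1])[S:8]c1ccccc1F`. As drawn, from left to right, this step is a [2,3] rearrangement of an allyl sulfilimine to an N-allyl sulfenamide.

The reactant is a sulfilimine whose sulfur bears nitrogen, the aryl ring and the allyl unit. The product is a sulfenamide in which N2 carries three groups: the acetyl group, S8 and the allyl unit, now attached through C9. S8 has two partners in the product, N2 and the aryl ring. C9-N2 is the new bond on the product side. C1-S8 breaks. C5-C1 rises to a double bond, and C9-C5 drops to a single bond. In the product, C1 is the terminal methylene carbon of the alkene, and C9 is the methylene carbon bonded to nitrogen. The bond between sulfur and nitrogen is drawn double in the reactant and single in the product. S8 is drawn with a set configuration in the reactant and bears no stereo mark in the product.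

The energies are electronic, in the gas phase; the geometries come from B3LYP-D3(BJ)/def2-SVP and stay the same at both levels; each reaction energy is taken between the reactant and the product, each at its lowest located minimum. The reaction energy of this step is -29.7 kcal/mol at B3LYP-D3(BJ)/def2-SVP, -22.3 kcal/mol at B3LYP-D3(BJ)/def2-TZVP; the shift is +7.4 kcal/mol. Among the 70 steps counted for this class, the median shift is +8.7 kcal/mol, with eight of ten between +7.9 kcal/mol and +9.6 kcal/mol; this step, one of those counted, lies under that span. For a further step of this class, the reaction energy at B3LYP-D3(BJ)/def2-TZVP is estimated as the one at B3LYP-D3(BJ)/def2-SVP plus 8.7 kcal/mol, allowing 0.9 kcal/mol, that span's farthest reach from its median; it is the shift's spread that the margin measures: how near either level comes to the true value is another matter. This step by the rule: -29.7 kcal/mol plus 8.7 kcal/mol comes to -21.0 kcal/mol; the value computed at B3LYP-D3(BJ)/def2-TZVP is -22.3 kcal/mol, 1.3 kcal/mol away, outside the margin; if the 8.7 kcal/mol is left out, the gap comes to 7.4 kcal/mol.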